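How high is the barrier of `C[C:5]#[N+:3][O-:1].CC(=O)[C:4]1=[CH:2]C(=O)C=CC1=O>>CC(=O)[C@:4]12C(=O)C=CC(=O)[C@H:2]1[C:5](C)=[N:3][O:1]2`, and how far does that number differ from one set of surroundings to another?

Start with the ring of atoms in which the bonds change: at the transition state it has five atoms, C5, N3, O1, C4 and C2. Let us take them one partner at a time. Three of the five come from `C[C:5]#[N+:3][O-:1]`, a chain of carbon, nitrogen and oxygen with a methyl group on C5. As drawn, C5 and N3 share a triple bond, N3 carries the formal positive charge and O1 carries the formal negative charge. The other two atoms come from `CC(=O)[C:4]1=[CH:2]C(=O)C=CC1=O`, a six-membered ring with two ring carbonyl groups and two carbon-carbon double bonds. C4 and C2 are the two ends of one of those double bonds. C4 bears the acetyl group and C2 bears a hydrogen, so the two ends differ as drawn. The chain also has two ends, so two pairings can be drawn: O1 on C4 with C5 on C2, or the reverse. The product as drawn has the first pairing.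

Now read the changes off the two sides of the arrow. Two bonds form in the same step, C5-C2 and O1-C4. The triple bond C5-N3 becomes a double bond, and C2-C4 drops to a single bond. In the product, C4 has no hydrogen and is joined to the acetyl carbon, a ring carbonyl carbon, C2 and O1. C2 keeps its hydrogen and is joined to C4, C5 and the other ring carbonyl carbon. The methyl group stays on C5. The second ring double bond, both ring carbonyl groups and the acetyl group stand unchanged, and C2 and C4 are now stereocentres.

No structure was relaxed in a solvent: each number there rests on single points at the gas-phase geometries and is set against the gas phase; energies are electronic, at B3LYP-D3(BJ)/def2-SVP, the barrier counted from the complex of the two partners; 0.5 kcal/mol or less counts as about the same. The step that joins C5 to C2 and O1 to C4 has, in the calculation, a barrier of 10.4 kcal/mol in the gas phase. For acetonitrile, the conductor-like model raises the barrier by 0.4 kcal/mol; SMD raises it by 0.7 kcal/mol: the first counts as about the same as in the gas phase. For toluene, the conductor-like model raises the barrier by 0.2 kcal/mol; SMD raises it by 0.8 kcal/mol: the first counts as about the same as in the gas phase. In the conductor-like model the barrier comes out about the same in acetonitrile and in toluene: 0.2 kcal/mol apart. By charge is meant the IAO charge. The labelled atoms are C5, N3 and O1 of `C[C:5]#[N+:3][O-:1]` and C2 and C4 of the ring double bond in `CC(=O)[C:4]1=[CH:2]C(=O)C=CC1=O`; at them C5-C2 and O1-C4 form, C5-N3 becomes a double bond, and C2-C4 drops to a single bond. At the transition state the labelled atoms bear about as much charge, signs aside, as at the reactant end of the path. Take 100 steps computed alike whose labelled atoms bear about as much charge, signs aside, at the transition state: acetonitrile in the conductor-like model lowers the barrier in 55 of them, leaves it about the same in 33 and raises it in 12; this step is among the 33 with about the same barrier; in SMD acetonitrile raises this step's barrier.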